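Trust the drawing, then test the calculation, and ask each for its evidence. Start with the drawing alone: `N#Cc1ccc([N:9]=[N+:4]=[N-:8])cc1.COC(=O)C[C:7]#[CH:2]>>COC(=O)C[c:7]1[n:8][n:4][n:9](-c2ccc(C#N)cc2)[cH:2]1`. The azide `N#Cc1ccc([N:9]=[N+:4]=[N-:8])cc1` has three nitrogens in a row. N9 carries the benzene ring, and that ring has a cyano group para to N9. N4 is the middle nitrogen, with a formal positive charge, and N8 is the end nitrogen, with a formal negative charge. The alkyne `[CH:2]#[C:7]CC(=O)OC` has its triple bond between C2 and C7. C2 is the terminal carbon and bears a hydrogen. C7 bears a methylene group, and the methylene leads on to a methyl ester group.

Read the right-hand side next. The product `COC(=O)C[c:7]1[cH:2][n:9](-c2ccc(C#N)cc2)[n:4][n:8]1` holds a five-membered ring. Its ring atoms are C7, N8, N4, N9 and C2, in that order. N9-C2 forms, and N8-C7 forms: each is a new bond. The benzene ring stays on N9, the hydrogen on C2 and the methylene on C7. The formal charges on N4 and N8 are gone. The step drawn here, read from left to right, is a 1,3-dipolar cycloaddition of an azide to an alkyne.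

The numbers call for a stated footing. Here the level is B3LYP-D3(BJ)/def2-SVP in the gas phase, energies are told in electronic energy and a barrier is measured from the complex of the two partners, save where something else is named. Likewise, bond orders are Wiberg bond orders in the IAO basis.

Now for the atoms themselves. Take one point on the path: how far apart do N9 and C2 stand there, and N8 and C7? 25% into the stretch of the path in which the bonds change, the electronic energy at B3LYP-D3(BJ)/def2-SVP in the gas phase stands at 21.5 kcal/mol above the complex of the two partners; N9-C2 is 2.28 Å long (bond order 0.21), N8-C7 is 2.21 Å long (0.24).

Where does the transition state lie? 31% of the stretch of the path in which the bonds change lies before the transition state.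

How high is it? The calculation gives a barrier that comes to 21.9 kcal/mol in electronic energy above the complex of the two partners at B3LYP-D3(BJ)/def2-SVP in the gas phase. Beside that stands a barrier that comes to 25.3 kcal/mol in electronic energy above the complex of the two partners at ωB97M-V/def2-TZVP//B3LYP-D3(BJ)/def2-SVP in the gas phase.

Is this transition state early or late? Early or late is judged here by the bond orders: on average the two forming bonds have come 23% of their way at the transition state (early under 40%, late over 60%), which makes it early; the place on the way, in per cent of the stretch, is a second measure. The path runs in one stage.

Back to the two new bonds, with the same suspicion. What have N9-C2 and N8-C7 become where the stretch closes? 100% into the stretch of the path in which the bonds change, the electronic energy at B3LYP-D3(BJ)/def2-SVP in the gas phase stands at 43.7 kcal/mol below the complex of the two partners; N9-C2 is 1.47 Å long (bond order 1.15), N8-C7 is 1.38 Å long (1.26).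

Careful: the path goes on beyond the point at 100% of that stretch: the energy there is still 19.8 kcal/mol above the minimum at the product end of the path. The step as drawn comes out with a -63.5 kcal/mol reaction energy in electronic energy between the minima at the two ends of the path at B3LYP-D3(BJ)/def2-SVP in the gas phase.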